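`N[CH:2]=[O:8].O=[C:6]1O[CH2:7]1`

The bonds to be made and broken run between the labelled atoms C2, C6, C7 and O8 of this step: `N[CH:2]=[O:8].O=[C:6]1O[CH2:7]1>>N[CH:2]1[O:8][C:6](=O)O[CH2:7]1`. A carbon-carbon bond forms, a carbon-oxygen bond forms, a carbon-carbon bond breaks and a carbon-oxygen double bond becomes a single bond: this pattern the step shares with the other members of its class, steps that start from two molecules, all from a public data set, all recomputed alike. The class takes in which changing bonds share an atom and leaves out all else in a structure; in size the members go up to 10 non-hydrogen atoms. Which labelled bonds are they? C2-C7 forms, C6-O8 forms, C7-C6 breaks, and C2-O8 drops to a single bond. What are the two molecules you start from? One is formamide: C2 carries an amino group and a hydrogen, and O8 is its carbonyl oxygen. The other is a lactone with a ring of three atoms: C6, C7 and an unlabelled ring oxygen. In that ring C6 is the carbonyl carbon, with a double bond to its own oxygen, and C7 is a methylene group. At the saddle point the reacting atoms C2, C7, C6 and O8 form a ring of four atoms. What do you find new in the product? A ring of five atoms, a cyclic carbonate, made up of C2, O8, C6, the oxygen from the lactone ring and C7. C2 now bears the amino group, a hydrogen, O8 and C7. C6 bears three oxygens, one of them through a double bond. C7, still a methylene group, has C2 where it had C6. Counted from the separated molecules: electronic energies, gas phase, geometries from B3LYP-D3(BJ)/def2-SVP throughout. Between B3LYP-D3(BJ)/def2-SVP and ωB97M-V/def2-TZVP this step's barrier moves by +2.7 kcal/mol: from 45.2 kcal/mol to 47.9 kcal/mol. That move has a median of +3.8 kcal/mol in its class (73 steps computed alike) and runs from +2.1 kcal/mol to +5.8 kcal/mol in eight of ten: this step lies inside that span. What carries over to a next step computed alike is the barrier at B3LYP-D3(BJ)/def2-SVP plus the class's median, with an allowance of 2.0 kcal/mol, as an estimate of the barrier at ωB97M-V/def2-TZVP: it held in eight of ten or more of these steps. Taken as it is, this step's barrier at B3LYP-D3(BJ)/def2-SVP misses the one at ωB97M-V/def2-TZVP by 2.7 kcal/mol; the sum with the median, 49.0 kcal/mol, is 1.1 kcal/mol off, within the allowance. The 73 steps counted include this step.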